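Student: Which bonds change when these two molecules react, and how high is the barrier?

Tutor: Let's take it slowly, and start with the step as drawn: `C/[N+:9]([CH2-:2])=[CH:3]\[C:8](C)=O.C/[CH:5]=[CH:7]\CC#N>>C[N:9]1[CH2:2][C@@H:5](C)[C@@H:7](CC#N)[C@@H:3]1[C:8](C)=O`

Take the two molecules one at a time. In the first, C2 is a methylene end with a formal negative charge. It sits on N9, which holds the formal positive charge and also carries a methyl group. N9 is joined by a double bond to C3, and C3 carries one hydrogen and C8. C8 is the carbonyl carbon of an acetyl group, so a carbonyl group stands right next to a reacting atom. In the second molecule, C5 and C7 are the two carbons of the double bond. C5 carries a methyl group, and C7 carries a methylene group that ends in a cyano group.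

As drawn, from left to right, this step is a 1,3-dipolar cycloaddition of an azomethine ylide to an alkene.

Now compare the two sides of the arrow. C3-C7 forms, C2-C5 forms, and C7-C5 and C3-N9 each drop to a single bond. The product as drawn has a five-membered ring with one nitrogen atom in it, and that nitrogen keeps its methyl group and carries no formal charge. The acetyl group and the cyano-bearing chain stand on neighbouring ring carbons.

Two conventions come next. Here energies are given in electronic energy at B3LYP-D3(BJ)/def2-SVP in the gas phase and a barrier is counted from the complex of the two partners, unless something else is named. Also, bond orders are Wiberg bond orders in the IAO basis. The transition state in the calculation has the exo shape, with methyl as the reference group on the alkene, and it is s-cis at the carbonyl group on C3.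

Now we can follow the path from the reactant end. Where does the transition state lie?

40% of the stretch of the path in which the bonds change lies before the transition state. The bonds to look at there are C3-C7 and C2-C5. Once 40% of the stretch of the path in which the bonds change lies behind, the electronic energy at B3LYP-D3(BJ)/def2-SVP in the gas phase has come to 8.0 kcal/mol above the complex of the two partners; C3-C7 measures 2.53 Å (bond order 0.23), C2-C5 measures 2.22 Å (0.35).

How high is that barrier, then? The calculation finds an 8.0 kcal/mol barrier in electronic energy above the complex of the two partners at B3LYP-D3(BJ)/def2-SVP in the gas phase. Right beside it stands a 10.9 kcal/mol barrier in electronic energy above the complex of the two partners at ωB97M-V/def2-TZVP//B3LYP-D3(BJ)/def2-SVP in the gas phase.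

And how far has the bond order of the two forming bonds changed at that saddle point?

At the transition state the two forming bonds stand, on average, at 30% of their change in bond order; under 40% counts as early and over 60% as late, so it is early; the per cent of the stretch measures something else, the place on the way. In the calculation, the path has a single stage.

Then look at C3-C7 and C2-C5 once more. Once 97% of the stretch of the path in which the bonds change lies behind, the electronic energy at B3LYP-D3(BJ)/def2-SVP in the gas phase has come to 28.7 kcal/mol below the complex of the two partners; C3-C7 measures 1.76 Å (bond order 0.86), C2-C5 measures 1.56 Å (0.96). The point at 97% of that stretch is not the path's end: its energy stands 12.3 kcal/mol above the minimum at the product end of the path. The step has a reaction energy that comes to -41.0 kcal/mol in electronic energy between the minima at the two ends of the path at B3LYP-D3(BJ)/def2-SVP in the gas phase. On the same geometries the more reliable ωB97M-V/def2-TZVP gives this step a reaction energy of -50.1 kcal/mol.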